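Start with what sits on and beside the reacting atoms in `CC(=O)c1ccc([C:8]2=[CH:7][C:3](=[O:4])[C:2](=[O:1])[N:5]2C)cc1>>CC(=O)c1ccc(/[C:8]([CH:7]=[C:3]=[O:4])=[N:5]\C)cc1.[C-:2]#[O+:1]`. N5 carries a methyl group, C8 carries a benzene ring with an acetyl group para to the point of attachment, and C7, the neighbour of C8, carries one hydrogen. The step drawn here, read from left to right, is a loss of carbon monoxide from a pyrrole-2,3-dione to an imidoylketene.

The molecule on the left, `CC(=O)c1ccc([C:8]2=[CH:7][C:3](=[O:4])[C:2](=[O:1])[N:5]2C)cc1`, is built on a five-membered ring with one nitrogen in it. C2 is an amide carbonyl carbon, bonded to N5 and doubly bonded to O1. C3 is a ketone carbon, doubly bonded to O4, and C2-C3 joins the two carbonyl carbons. C7 and C8 share the ring's one carbon-carbon double bond, and C8 is singly bonded to N5.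

Two bonds break: N5-C2 and C2-C3. Both belong to C2, and with them gone C2 and O1 stand apart as `[C-:2]#[O+:1]`, carbon monoxide, drawn with a formal negative charge on C2 and a formal positive charge on O1. C2-O1, a double bond on the left, is a triple bond on the right. No pair of atoms gains a new bond between them on the product side. The other product, `C/[N:5]=[C:8](/[CH:7]=[C:3]=[O:4])c1ccc(C(C)=O)cc1`, is an open chain. N5-C8 rises to a double bond: the imine of the chain. C7-C8 drops to a single bond. C3-C7 rises to a double bond, and C7, C3 and O4 form the ketene end of the chain, with C3 doubly bonded to both neighbours.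

A reaction energy is the difference between the separate, relaxed molecules of the two sides; electronic energies in the gas phase are used throughout; the geometries come from B3LYP-D3(BJ)/def2-SVP and stay the same at both levels. This step's reaction energy is 41.3 kcal/mol at B3LYP-D3(BJ)/def2-SVP and 30.4 kcal/mol at ωB97M-V/def2-TZVP; the shift is -10.9 kcal/mol. Over 226 counted steps of this class, the median shift is -10.5 kcal/mol, with eight of ten between -11.2 kcal/mol and -9.6 kcal/mol; this step, one of those counted, lies inside that span. For a further step of this class, take 10.5 kcal/mol off its reaction energy at B3LYP-D3(BJ)/def2-SVP to estimate the one at ωB97M-V/def2-TZVP, give or take 0.9 kcal/mol, as far as that span reaches from the median; it is the shift's spread that the margin measures: how near either level comes to the true value is another matter. For this step the rule yields 41.3 kcal/mol less 10.5 kcal/mol, that is 30.8 kcal/mol, against 30.4 kcal/mol at ωB97M-V/def2-TZVP; the difference, 0.4 kcal/mol, is inside the margin.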